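Groups at the reacting atoms, read straight off the drawing of `C[C:3](C)=[O+:8][O-:7].CC(C)[OH:9]>>CC(C)[O:9][C:3](C)(C)[O:8][OH:7]`: C3 carries two methyl groups, and its third neighbour is O8, joined to it by a double bond. O8 bears the formal plus charge and is bonded onward to O7, the end oxygen, which bears the formal minus charge. On the other molecule, O9 carries H9 and an isopropyl group. The carbon attached to O9 has two methyl groups and one hydrogen of its own. The two molecules are therefore `C[C:3](C)=[O+:8][O-:7]`, with its methyl groups on C3, and the secondary alcohol `CC(C)O`.

As drawn, from left to right, this step is a gas-phase addition of the O-H bond of a single water or alcohol molecule across a carbonyl oxide.

Now the bond changes, one at a time, for my own later use. O9 is the oxygen that ends up on carbon: C3-O9 forms, which joins the two molecules. The O9-H9 bond breaks, and O7-H9 forms, which means H9 changes oxygens, from the alcohol oxygen to the end oxygen of the carbonyl oxide. All of that happens in the same step, as drawn, with one product and nothing split off. At C3, the C3-O8 bond drops to a single bond. C3 then has four neighbours: its two methyl groups, O8 and O9.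

Worth writing down what stays. O8 and O7 remain bonded to each other, and the two oxygens now form a hydroperoxide group on C3, with H9 at its end. The product `CC(C)[O:9][C:3](C)(C)[O:8][OH:7]` therefore has an isopropoxy group and a hydroperoxide group on one and the same carbon, and that carbon also keeps both methyl groups. The formal charges on O8 and O7 are gone in the product, which is drawn neutral at every atom. The isopropyl group stays on O9 throughout, its carbon skeleton untouched. Three drawn bonds to follow along the path, then: C3-O9, O7-H9 and O9-H9.

Counted from the complex of the two partners, the energies are electronic, at B3LYP-D3(BJ)/def2-SVP in the gas phase; how far a bond has come is measured by the share made of its change in Wiberg bond order from end to end of the path. 8.7 kcal/mol up to the saddle point, -25.5 kcal/mol from end to end of the path. The saddle point in numbers: C3-O9 2.02 Å (bond order 0.33), O7-H9 1.42 Å (bond order 0.30) and O9-H9 1.09 Å (bond order 0.58). At the saddle point the three forming and breaking bonds have come 28% of their way on the mean; its class, 79 steps computed alike, has a median of 27%, with eight of ten from 20% to 32%: this step lies inside that span. Halved at the median of their reaction energies, -31.0 kcal/mol, these steps show a median of 23% at the saddle points of the more downhill half and of 29% in the other half: in this class the bonds have come less far at the saddle points of the more downhill steps; this step is of the less downhill half. Three classes computed alike, in the order of their median reaction energies, each with that median and with the median of how far the bonds have come at its saddle points: a gas-phase four-centre addition of a single alcohol molecule across the two carbons of a ketene, 30 steps: -38.7 kcal/mol, 46%; this step's class, 79 steps: -31.0 kcal/mol, 27%; a loss of carbon monoxide from a pyrrole-2,3-dione to an imidoylketene, 227 steps: +38.0 kcal/mol, 74%. A next step of this step's class has 7 points to allow for around the class's median: eight of ten or more of its steps keep within that; less far the more downhill that next step is. At the more reliable ωB97M-V/def2-TZVP the median reaction energy for the loss of carbon monoxide from a pyrrole-2,3-dione to an imidoylketene would be about +29 kcal/mol in place of +38.0 kcal/mol.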